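`CC(C)/[CH:3]=[S+:6]/[O-:5].Fc1cc(F)cc([C:7]#[CH:9])c1>>CC(C)[C@H:3]1[S:6][O:5][CH:9]=[C:7]1c1cc(F)cc(F)c1`

`CC(C)/[CH:3]=[S+:6]/[O-:5].c1ccc([C:7]#[CH:9])nc1>>CC(C)[C@H:3]1[S:6][O:5][CH:9]=[C:7]1c1ccccn1`

As drawn, from left to right, either reaction is a 1,3-dipolar cycloaddition of a sulfine (a thiocarbonyl oxide) to an alkyne.

Both the 3,5-difluorophenyl member and the 2-pyridyl member start from one and the same sulfine: C3 carries an isopropyl group and a hydrogen atom and is double-bonded to S6, and S6 is bonded to O5, with a formal positive charge on S6 and a formal negative charge on O5. The second molecule in each reaction is a terminal alkyne, with C7 triple-bonded to C9; C9 carries a hydrogen atom and C7 carries an aromatic ring. Two bonds form in both reactions: C3-C7 joins the carbon end of the sulfine to the substituted alkyne carbon, and O5-C9 joins the oxygen end to the terminal alkyne carbon. C3-S6 drops to a single bond, C7-C9 drops to a double bond, and no bond is drawn as broken outright. The one group that is changed is the aromatic ring on C7, an atom that gains a bond. In the 3,5-difluorophenyl member it is a benzene ring with two fluorine atoms, each separated from the carbon bonded to C7 by one ring carbon. In the 2-pyridyl member it is a pyridine ring whose nitrogen stands next to the carbon bonded to C7. Each product is a ring of five atoms, C3, S6, O5, C9 and C7, with a carbon-carbon double bond between C7 and C9, no formal charges, and a stereocentre at C3 that holds the isopropyl group; the aromatic ring stays on C7.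

The zero of both barriers is the separated molecules; all barriers here are electronic energies in the gas phase; the geometries come from B3LYP-D3(BJ)/def2-SVP for both levels; at 1.0 kcal/mol or less a gap counts as too close to call. The 3,5-difluorophenyl member's barrier stands at 8.9 kcal/mol and the 2-pyridyl member's at 7.7 kcal/mol at B3LYP-D3(BJ)/def2-SVP; the 2-pyridyl member's is the lower by 1.2 kcal/mol. At ωB97M-V/def2-TZVP the barrier is 20.3 kcal/mol for the 3,5-difluorophenyl member and 19.4 kcal/mol for the 2-pyridyl member, a gap of 0.9 kcal/mol: too close to call. The barriers move by +11.4 kcal/mol for the 3,5-difluorophenyl member and by +11.7 kcal/mol for the 2-pyridyl member between B3LYP-D3(BJ)/def2-SVP and ωB97M-V/def2-TZVP; the gap between the two, counted as the 2-pyridyl member's barrier less the 3,5-difluorophenyl member's, changes from -1.2 kcal/mol to -0.9 kcal/mol, by 0.3 kcal/mol. Among 562 counted pairs that 457 reactions of the class form, the median size of a barrier's move is 10.3 kcal/mol, that of a gap's move 0.5 kcal/mol; 1.1 kcal/mol or less holds for eight of ten gaps; counted over the 276 pairs whose gap is called at B3LYP-D3(BJ)/def2-SVP: the same order at ωB97M-V/def2-TZVP in 214, the other order in none, too close to call in 62; this pair is one of those counted. When a further pair of the class is taken up, the gap at ωB97M-V/def2-TZVP is estimated as the gap at B3LYP-D3(BJ)/def2-SVP, plus or minus 1.1 kcal/mol in eight cases of ten; a barrier by itself moves by 10.3 kcal/mol in the median, at least twice as far as a gap (0.5 kcal/mol); these numbers leave aside how near either level comes to the truth. Here the gap moves by 0.3 kcal/mol and so lies within the 1.1 kcal/mol that eight of ten keep; and the order that is called at B3LYP-D3(BJ)/def2-SVP cannot be called at ωB97M-V/def2-TZVP.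

How often such an estimate holds was counted on some computed cases of the class; for further cases it may hold less often.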